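Start with what hangs on the reacting atoms in `COC[C:3]#[N+:8][S-:6].FC(F)(F)[C:4]#[CH:7]>>COC[c:3]1[n:8][s:6][c:4](C(F)(F)F)[cH:7]1`. C3 carries the methoxymethyl group and is bonded to N8, and N8 in turn carries S6 at the end of the chain. On the other molecule, C4 bears the trifluoromethyl group and C7 bears a single hydrogen. Partner A is `COC[C:3]#[N+:8][S-:6]`, which bears C3, S6 and N8, and partner B is `[CH:7]#[C:4]C(F)(F)F`, which bears C4 and C7. As drawn, from left to right, this step is a 1,3-dipolar cycloaddition of a nitrile sulfide to an alkyne.

Two bonds form, C3-C7 and S6-C4. No bond breaks outright as drawn, and C3-N8 and C7-C4 both stay in the product. The drawn product is a five-membered ring that keeps both side groups. In it, sulfur is bonded to N8 and C4, while C3 is bonded to N8 and C7.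

What should a chemist look for before opening the calculation? The forecaster expected C3-C7 to be ahead of S6-C4 at the transition state, and it reasoned that the sulfur end should lag as the more polarizable partner. The forecaster reasoned that sulfur forms long bonds, so S6-C4 should be stretched there. The forecaster guessed a distance for each forming bond. The forecaster thought that a reactive dipole and an alkyne activated by the trifluoromethyl group should meet readily, and it guessed a height for the barrier on those grounds.

Now to the top of the path, and how far apart the reacting atoms stand there. The optimised structure has lengths of 2.30 Å for C3-C7 and 2.79 Å for S6-C4 at the transition state. For the carbon-carbon contact, the forecast of 2.22 Å for C3-C7 came out 0.08 Å too short, which counts as a hit. The forecast of 2.52 Å for S6-C4 came out 0.27 Å too short.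

Distance alone leaves open how much of each new bond exists at that point, so the next question concerns bond orders. Here the bond orders are of Wiberg's kind, in the IAO basis and the charges are IAO charges, at B3LYP-D3(BJ)/def2-SVP. The two new contacts show a C3-C7 bond order of 0.21 at the transition state and an S6-C4 bond order of 0.19. The multiple bonds of the two partners stand at a C3-N8 bond order of 2.23 and a C7-C4 bond order of 2.64. Measured against the whole change, C3-C7 has made 17% of its change in bond order, and S6-C4 has made 16% of its change in bond order. The blind forecast that C3-C7 would be further along than S6-C4 at the transition state does not hold: at the transition state, C3-C7 and S6-C4 are about equally far along. This is an early transition state.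

Which partner gives electrons to which? Take the frontier orbitals: the gap from the HOMO of partner B to the LUMO of partner A at B3LYP-D3(BJ)/def2-SVP, 8.1 eV, is larger than the gap from the HOMO of partner A to the LUMO of partner B at B3LYP-D3(BJ)/def2-SVP, 5.6 eV. At the sulfur end, compare S6 with a charge of -0.07 e at the reactant end of the path with S6 with a charge of 0.04 e at the transition state.

That leaves the cost of reaching this point. For energies, unless something else is named, an energy here is an electronic energy at ωB97M-V/def2-TZVP on geometries from B3LYP-D3(BJ)/def2-SVP in the gas phase, and a barrier is counted from the complex of the two partners. For the climb, the calculation gives a barrier of 9.3 kcal/mol in electronic energy above the complex of the two partners at ωB97M-V/def2-TZVP//B3LYP-D3(BJ)/def2-SVP in the gas phase. The blind forecast of 13.0 kcal/mol for the barrier in electronic energy above the complex of the two partners at ωB97M-V/def2-TZVP//B3LYP-D3(BJ)/def2-SVP in the gas phase came out 3.7 kcal/mol too high. The path runs in one stage. Where does the step end? It closes with a reaction energy of -89.1 kcal/mol in electronic energy between the minima at the two ends of the path at ωB97M-V/def2-TZVP//B3LYP-D3(BJ)/def2-SVP in the gas phase.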